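`O=[N+]([O-])[C:1]1=[CH:4][C@H:6]([SiH3:3])[CH:5]=[CH:8]1`

Notes to self. Silyl group on the saturated ring carbon C6, nitro group on C1, one carbon (C4) between them: that is the left side of `O=[N+]([O-])[C:1]1=[CH:4][C@H:6]([SiH3:3])[CH:5]=[CH:8]1>>O=[N+]([O-])[C:1]1=[CH:8][C@@H:5]([SiH3:3])[CH:6]=[CH:4]1`. The ring is five-membered and all carbon. Both ring neighbours of C6 carry double bonds: C4 to C1, C5 to C8. Reading across the arrow, Si3-C6 breaks and Si3-C5 forms. C6-C4 and C8-C1 each rise to a double bond, while C5-C8 and C1-C4 each drop to a single bond.

The step drawn here, read from left to right, is a [1,5]-sigmatropic shift of a silyl group around a cyclopentadiene ring.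

The forecaster reasoned that the product would again have one carbon between the silyl carbon and C1. It concluded that the two sides would be mirror images with identical energies. For the barrier, the forecaster pictured silicon bridging C6 and C5 at the saddle point, and it thought the ring would take on anionic character. The forecaster reasoned that the silyl group should migrate easily since the long polarizable carbon-silicon bond would tolerate the bridged arrangement. The forecaster expected the nitro group on C1 to stabilise that anionic ring character and to lower the barrier relative to the parent ring.

Now, how high is the climb? Before any energy, the convention: what follows is electronic energy at ωB97M-V/def2-TZVP on geometries from B3LYP-D3(BJ)/def2-SVP in the gas phase wherever nothing else is named, with each barrier counted from the reactant at its lowest located minimum. The calculation finds a barrier of 11.8 kcal/mol in electronic energy above the reactant at its lowest located minimum at ωB97M-V/def2-TZVP//B3LYP-D3(BJ)/def2-SVP in the gas phase. On the height of the saddle point: the blind forecast of 11.0 kcal/mol for the barrier in electronic energy above the reactant at its lowest located minimum at ωB97M-V/def2-TZVP//B3LYP-D3(BJ)/def2-SVP in the gas phase lies 0.8 kcal/mol under the calculated value and counts as a hit.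

Swapping the method on fixed geometries is the next thing to look at. With the saddle point and the minima on both sides kept as optimised at B3LYP-D3(BJ)/def2-SVP, the barrier in electronic energy above the reactant at its lowest located minimum in the gas phase comes to 13.5 kcal/mol at B3LYP-D3(BJ)/def2-SVP, 13.9 kcal/mol at B3LYP/6-31G(d), 11.3 kcal/mol at M06-2X/6-31G(d) and 11.8 kcal/mol at ωB97M-V/def2-TZVP. Two shifts are worth writing down. In electronic energy in the gas phase, the change from B3LYP-D3(BJ)/def2-SVP to B3LYP/6-31G(d)//B3LYP-D3(BJ)/def2-SVP moves the barrier, counted from the reactant at its lowest located minimum, by 0.4 kcal/mol, which counts as about the same. Next, in electronic energy in the gas phase, the change from B3LYP-D3(BJ)/def2-SVP to M06-2X/6-31G(d)//B3LYP-D3(BJ)/def2-SVP lowers the barrier, counted from the reactant at its lowest located minimum, by 2.3 kcal/mol.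

Where does the step lead? The step closes with a reaction energy of 0.0 kcal/mol in electronic energy between the minima at the two ends of the path at ωB97M-V/def2-TZVP//B3LYP-D3(BJ)/def2-SVP in the gas phase. The path also carries a reaction energy of 0.0 kcal/mol in electronic energy between the minima at the two ends of the path at B3LYP-D3(BJ)/def2-SVP in the gas phase. The calculation adds a reaction energy of 0.0 kcal/mol in electronic energy between the separate, relaxed molecules of the two sides at ωB97M-V/def2-TZVP//B3LYP-D3(BJ)/def2-SVP in the gas phase. The blind forecast of 0.0 kcal/mol for the reaction energy in electronic energy between the separate, relaxed molecules of the two sides at ωB97M-V/def2-TZVP//B3LYP-D3(BJ)/def2-SVP in the gas phase is exactly the calculated value and counts as a hit.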